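`CCS/[CH:3]=[CH:1]/[CH:9]=[CH2:6].O=C[CH:5]=[CH2:4]`

Two new carbon-carbon bonds have to be made here: C6-C4 forms and C3-C5 forms. Nothing is broken outright. Within the diene, C6-C9 drops to a single bond and C1-C3 drops to a single bond, while C9-C1 rises to a double bond. In the other molecule C4-C5 drops to a single bond.

The diene is `[CH2:6]=[CH:9]/[CH:1]=[CH:3]/SCC`, with an ethylthio group on C3. Its partner is `[CH2:4]=[CH:5]C=O`, with the aldehyde group on C5. The product `CCS[C@@H:3]1[CH:1]=[CH:9][CH2:6][CH2:4][C@H:5]1C=O` is a cyclohexene in which the sulfur-bearing carbon C3 and the aldehyde-bearing carbon C5 are neighbours. At the saddle point the reacting atoms form a ring of six atoms, the diene is s-cis, and the approach is exo.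

The saddle point and the minima on both sides were optimised at B3LYP-D3(BJ)/def2-SVP. The other levels are single points on those geometries. For anyone who wants to quote a barrier for this cycloaddition, several questions are open. How high is the barrier at the level of the geometries? What does the dispersion term contribute to that number? What does a change of level do to it?

A convention is needed before any of this: energies are given in electronic energy at B3LYP-D3(BJ)/def2-SVP in the gas phase, unless something else is named, and a barrier is counted from the separated molecules.

The dispersion term comes up as soon as the plain version of the level is set beside the corrected one: at B3LYP-D3(BJ)/def2-SVP, in electronic energy, the D3(BJ) dispersion term lowers the barrier, counted from the separated molecules, by 9.9 kcal/mol.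

Next is the step to the remaining level, and set against B3LYP-D3(BJ)/def2-SVP, M06-2X/6-311+G(d,p)//B3LYP-D3(BJ)/def2-SVP raises the barrier, counted from the separated molecules, by 5.5 kcal/mol, both in electronic energy in the gas phase.

With the shifts told, the barriers themselves can be set out: the barrier in electronic energy above the separated molecules in the gas phase, always with the saddle point and the minima on both sides as optimised at B3LYP-D3(BJ)/def2-SVP, comes to 6.6 kcal/mol at B3LYP-D3(BJ)/def2-SVP, 16.5 kcal/mol at B3LYP/def2-SVP and 12.1 kcal/mol at M06-2X/6-311+G(d,p).

That leaves the question of what the ring closure gives back. For the level of the geometries the calculation finds a reaction energy in electronic energy between the separate, relaxed molecules of the two sides at B3LYP-D3(BJ)/def2-SVP in the gas phase that comes to -42.5 kcal/mol. Leaving the dispersion term out yields a reaction energy in electronic energy between the separate, relaxed molecules of the two sides at B3LYP/def2-SVP//B3LYP-D3(BJ)/def2-SVP in the gas phase that comes to -32.7 kcal/mol. The remaining single point has a reaction energy in electronic energy between the separate, relaxed molecules of the two sides at M06-2X/6-311+G(d,p)//B3LYP-D3(BJ)/def2-SVP in the gas phase that comes to -43.9 kcal/mol.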